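`C/[N:6]=[C:7](\c1ccc(C#N)cc1)[O:4][C:3](C)=O>>C[N:6]([C:7](c1ccc(C#N)cc1)=[O:4])[C:3](C)=O`

`C/[N:6]=[C:7](\C1CC1)[O:4][C:3](C)=O>>C[N:6]([C:7](C1CC1)=[O:4])[C:3](C)=O`

The pair shown is made of two reactions of a single class: from left to right as drawn, a Mumm rearrangement each time.

The 4-cyanophenyl member and the cyclopropyl member share the same four labelled atoms: N6, C7, O4 and C3. In both, N6 carries a methyl group, and C3 is the carbonyl carbon of an acetyl group. On the left-hand side of each reaction, C7 is double-bonded to N6 and single-bonded to O4, and O4 carries C3, so the acetyl group sits on oxygen. On the right-hand side, the acetyl group sits on nitrogen: N6 carries the methyl group, C3 and C7, and O4 is a carbonyl oxygen on C7. The N6-C3 bond is a new bond on the right-hand side, and the O4-C3 bond is lost there. C7-O4 rises to a double bond, and C7-N6 drops to a single bond.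

One group differs between the two reactions, and on both sides it stands on C7, an atom whose own bonds change and the direct neighbour of N6 and O4. In the 4-cyanophenyl member, a benzene ring is joined to C7 through one ring carbon, and the cyano group lies at the opposite end of that ring, away from all four labelled atoms. In the cyclopropyl member, the group on C7 is joined through one ring carbon as well. The cyclopropyl group is a ring of three carbons.

Both reaction energies are defined alike: the difference between the reactant and the product, each at its lowest located minimum, with the left-hand side subtracted; lower means further towards the negative; at 1.0 kcal/mol or less apart, two reaction energies are too close to call; structures are not part of the comparison: reactants and products are those optimised at B3LYP-D3(BJ)/def2-SVP for both levels; what is compared throughout is the electronic reaction energy in the gas phase.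

At B3LYP/def2-SVP the 4-cyanophenyl member shows a reaction energy of -17.2 kcal/mol, the cyclopropyl member one of -19.6 kcal/mol, so that the cyclopropyl member lies 2.4 kcal/mol lower.

The 4-cyanophenyl member's reaction energy at B3LYP-D3(BJ)/def2-SVP amounts to -18.3 kcal/mol, the cyclopropyl member's to -20.7 kcal/mol; the two differ by 2.4 kcal/mol, with the cyclopropyl member the lower.

The cyclopropyl member's reaction energy less the 4-cyanophenyl member's equals the energy of an exchange on paper, in which the cyclopropyl member's reaction runs forwards and the 4-cyanophenyl member's backwards.

From B3LYP/def2-SVP to B3LYP-D3(BJ)/def2-SVP, -1.1 kcal/mol is the shift of the 4-cyanophenyl member's reaction energy and -1.1 kcal/mol that of the cyclopropyl member's: the difference stays at -2.4 kcal/mol, the same to the tenth.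

For 136 pairs from 109 reactions of the class, a reaction energy shifts by 2.5 kcal/mol in the median, a difference by 0.8 kcal/mol (sizes only); eight in ten differences change by 1.3 kcal/mol at most; a lower member can be named at B3LYP/def2-SVP in 104 pairs: at B3LYP-D3(BJ)/def2-SVP the same member is lower in 93, the other in none, and the call is too close in 11; this pair was itself counted.

In the case of one more pair from this class, the difference at B3LYP/def2-SVP is kept as the estimate at B3LYP-D3(BJ)/def2-SVP, with 1.3 kcal/mol either way covering eight cases out of ten; the lower member stays the lower in 93 of 104 pairs that can be ranked; for a single reaction energy the median shift is 2.5 kcal/mol, two times the difference's 0.8 kcal/mol or more; the accuracy of either level is not what these counts test.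

In this pair the difference is the same to the tenth at both settings, within the rule's 1.3 kcal/mol; at B3LYP/def2-SVP as at B3LYP-D3(BJ)/def2-SVP, the lower reaction energy belongs to the cyclopropyl member.

How often such an estimate holds was counted on some computed cases of the class; for further cases it may hold less often.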